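Methoxycarbonyl member: `C=C(C(=O)OC)/[CH:3]=[CH:4]\[CH:9]=[CH:8]/[CH3:6]>>C=C(C(=O)OC)[CH2:3]/[CH:4]=[CH:9]\[CH:8]=[CH2:6]`

Methoxy member: `C=C(OC)/[CH:3]=[CH:4]\[CH:9]=[CH:8]/[CH3:6]>>C=C(OC)[CH2:3]/[CH:4]=[CH:9]\[CH:8]=[CH2:6]`

The two reactions drawn here belong to one class: read from left to right, each is a [1,5]-sigmatropic hydrogen shift.

One change separates the two structures: the group on the second carbon of the chain. The methoxycarbonyl member has an ester group there, bonded through its carbonyl carbon; the methoxy member has a methoxy group, bonded through its oxygen. Everything else is shared. Each molecule is an open chain of seven carbons with three conjugated carbon-carbon double bonds, a methylene end at one terminus and a methyl group, C6, at the other.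

Same bond changes in both reactions: H6-C6 breaks and H6-C3 forms, which carries H6 from the methyl carbon to C3, with C8, C9 and C4 lying between them along the chain. C6-C8 rises to a double bond and C9-C4 rises to a double bond. C8-C9 drops to a single bond and C4-C3 drops to a single bond.

Where the changed group sits: on the unlabelled carbon right next to C3, the carbon that receives H6, and not on a labelled atom. That carbon keeps its double bond to the methylene end.

Each product has C3 as a methylene link. On one side of it stands the carbon with the changed group; on the other stands a conjugated diene running through C4, C9, C8 and C6, with C6 as its methylene end.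

Two barriers that lie 1.0 kcal/mol or less apart count as too close to call; the two barriers have one kind of zero: the reactant at its lowest located minimum; the geometries come from B3LYP-D3(BJ)/def2-SVP for both levels; the barriers are told in electronic energy, in the gas phase.

At B3LYP-D3(BJ)/def2-SVP the calculation gives 37.1 kcal/mol for the methoxycarbonyl member and 39.2 kcal/mol for the methoxy member; the methoxycarbonyl member's is the lower by 2.1 kcal/mol.

At B3LYP-D3(BJ)/def2-TZVP one finds a barrier of 38.5 kcal/mol for the methoxycarbonyl member and of 39.8 kcal/mol for the methoxy member; the methoxycarbonyl member's is the lower by 1.3 kcal/mol.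

Set against B3LYP-D3(BJ)/def2-SVP, B3LYP-D3(BJ)/def2-TZVP moves the methoxycarbonyl member's barrier by +1.4 kcal/mol and the methoxy member's by +0.6 kcal/mol: the gap (the methoxy member's barrier less the methoxycarbonyl member's) goes from +2.1 kcal/mol to +1.3 kcal/mol and so moves by 0.8 kcal/mol.

Among 146 counted pairs that 105 reactions of the class form, the median size of a barrier's move is 1.5 kcal/mol, that of a gap's move 0.2 kcal/mol; 0.4 kcal/mol or less holds for eight of ten gaps; where the gap is called at B3LYP-D3(BJ)/def2-SVP, in 58 pairs, the order holds at B3LYP-D3(BJ)/def2-TZVP in 51, turns in none and is too close to call in 7; this pair is among those counted.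

Turning to a further pair of the class, carry the gap over from B3LYP-D3(BJ)/def2-SVP to B3LYP-D3(BJ)/def2-TZVP unchanged and allow 0.4 kcal/mol, which covers eight cases of ten; a single barrier is another matter: its median move, 1.5 kcal/mol, is at least twice the gap's, 0.2 kcal/mol; these numbers leave aside how near either level comes to the truth.

This pair's gap moves by 0.8 kcal/mol, beyond the 0.4 kcal/mol that eight of ten keep; the order of the two holds, with the methoxycarbonyl member the lower at B3LYP-D3(BJ)/def2-SVP as at B3LYP-D3(BJ)/def2-TZVP.

How often such an estimate holds was counted on some computed cases of the class; for further cases it may hold less often.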